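To the forecaster, the first thought on seeing `[H]/N=C/[C:4](N)=[C:5](/[O:8]N)[NH2:1]` beside `[H]/N=C/[C:4](N)([O:8]N)[C-:5]=[NH2+:1]` was that of a migration: the aminooxy group would move from one carbon of the double bond to its neighbour. As drawn, C5-O8 breaks and C4-O8 forms, and C5 is left with two neighbours, a formal negative charge and a formally positive N1 beside it. The forecaster reasoned that a carbon-carbon pi bond would be given up for a divalent carbon, and that the product would receive only the support of the adjacent nitrogen in return. It reasoned that O8 would bridge the two carbons at the saddle point in a three-membered arrangement. The forecaster thought that the two amino groups would ease the build-up of charge somewhat. The forecaster judged oxygen a poor migrating group, and it expected no help from the nitrogen that the oxygen carries. From this the forecaster concluded that the climb would be costly, and a figure for the barrier was guessed accordingly. The forecaster assumed that so costly a step should have a saddle point resembling the product. The new bond to C4 was therefore expected to be already developed and the old bond to C5 markedly stretched, with the forming bond expected to be the shorter of the two.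

The geometry of the saddle point comes before any energy. In the optimised structure C4, C5 and O8 form the three-membered ring, and N1 stands outside it. The saddle point is characterised by a single imaginary frequency of 324i cm-1, and of the stretching of the two forming and breaking bonds in the imaginary mode, C5-O8 makes up 75%. For the forming bond, the calculation finds C4-O8 at 2.24 Å at the transition state, against C4-O8 at 1.44 Å at the product end of the path. The blind forecast of 1.85 Å for C4-O8 at the transition state came out 0.39 Å too short. The breaking bond starts with C5-O8 at 1.37 Å at the reactant end of the path, and the optimised saddle point has C5-O8 at 2.02 Å at the transition state. On this second distance, the forecast of 2.00 Å for C5-O8 came out 0.02 Å too short, which counts as a hit.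

Lengths alone leave open how much bonding remains, and for that a convention is needed: the charges are IAO charges and the bond orders are of Wiberg's kind, in the IAO basis. The oxygen keeps a C5-O8 bond order of 0.33 at the transition state and has acquired a C4-O8 bond order of 0.23. Expressed as progress, C5-O8 has covered 71% of the way to its product bond order, while C4-O8 has covered 21% of the way to its product bond order. The two bonds that only change their order show a C5-N1 bond order of 1.46 and a C5-C4 bond order of 1.21. The charges can be followed atom by atom. The carbon that the oxygen leaves goes from 0.33 e on C5 at the reactant end of the path to -0.14 e on C5 at the transition state. The carbon that receives it goes from -0.08 e on C4 at the reactant end of the path to 0.18 e on C4 at the transition state. As a summary of the two bonds to oxygen, on average the two forming and breaking bonds stand at 46% of their change in bond order. Regarding the place of the saddle point along the path, the blind forecast that the transition state would be late does not hold: this is a central transition state.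

What remains is the energy, and its convention is stated once: the level is B3LYP-D3(BJ)/def2-SVP in the gas phase and the energies are given in electronic energy, unless something else is named; a barrier is counted from the minimum at the reactant end of the path. Between the two ends the calculation gives a reaction energy in electronic energy between the minima at the two ends of the path at B3LYP-D3(BJ)/def2-SVP in the gas phase that comes to 43.5 kcal/mol. Single points on the same geometries yield a barrier of 77.5 kcal/mol in electronic energy above the minimum at the reactant end of the path at M06-2X/def2-TZVP//B3LYP-D3(BJ)/def2-SVP in the gas phase. A second functional returns a barrier of 73.2 kcal/mol in electronic energy above the minimum at the reactant end of the path at ωB97M-V/def2-TZVP//B3LYP-D3(BJ)/def2-SVP in the gas phase. With the functional of the geometry itself the migration has a barrier of 68.7 kcal/mol in electronic energy above the minimum at the reactant end of the path at B3LYP-D3(BJ)/def2-SVP in the gas phase. For the height of the climb, the blind forecast of 48.0 kcal/mol for the barrier in electronic energy above the minimum at the reactant end of the path at B3LYP-D3(BJ)/def2-SVP in the gas phase came out 20.7 kcal/mol too low. B3LYP-D3(BJ)/def2-SVP puts this step's reaction energy too high: on the same geometries ωB97M-V/def2-TZVP gives +36.3 kcal/mol.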